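Student: In `C#CC(N)[C-]=[NH2+]`, how does the hydrogen on the carbon next to the carbanion centre get across to give `C#C/C(N)=C/N`, and how high is the hill?

Tutor: Let us begin with what the drawing shows, using the labelled form `C#C[CH:8](N)[C-:2]=[NH2+:3]`. C8 is a saturated carbon with four different neighbours: an ethynyl group, an amino group, the hydrogen H8 and the carbon C2. C2 is drawn with a negative formal charge and a double bond to N3, and N3 is drawn with two hydrogens and a positive formal charge. C2 has no hydrogen of its own.

Now the product, `C#C/[C:8](N)=[CH:2]/[NH2:3]`. The former H8 stands on C2. N3 is a plain amino group without formal charge, and C8 keeps its ethynyl and amino groups. Reading the two drawings against each other gives the list of changes. C8-H8 breaks. C2-H8 forms. N3-C2 drops to a single bond, and C8-C2 rises to a double bond. The hydrogen moves from one carbon to its direct neighbour, so C8, C2 and H8 make up a ring of three atoms at the transition state.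

That leaves the questions that the drawings cannot settle. How high is the barrier? Where on the path does the transition state lie? Do the bond changes come in one stage or in several? We walk the path from the reactant end and take them as they arise.

Two conventions are needed for that. For the energies, the level is B3LYP-D3(BJ)/def2-SVP in the gas phase and the energies are given in electronic energy, unless something else is named; a barrier is counted from the minimum at the reactant end of the path. For the electronic quantities, charges are IAO charges and bond orders are Wiberg bond orders in the IAO basis.

The thing to watch is H8 and its two distances, one to the carbon it leaves and one to the carbon it is going to. The calculation finds that 25% into the stretch of the path in which the bonds change, the electronic energy at B3LYP-D3(BJ)/def2-SVP in the gas phase stands at 14.6 kcal/mol above the minimum at the reactant end of the path; C2-H8 is 1.65 Å long (bond order 0.12), C8-H8 is 1.16 Å long (0.74).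

Next comes the top of the hill. How far along the path does it stand? The calculation finds that the transition state lies at 53% of the stretch of the path in which the bonds change. As a description of its character, judged by how far the bond changes have come, the transition state is central.

And the height itself? The calculation gives a 22.9 kcal/mol barrier in electronic energy above the minimum at the reactant end of the path at B3LYP-D3(BJ)/def2-SVP in the gas phase. With single-point energies on the same geometries it gives a 24.9 kcal/mol barrier in electronic energy above the minimum at the reactant end of the path at ωB97M-V/def2-TZVP//B3LYP-D3(BJ)/def2-SVP in the gas phase.

What about the two bonds to H8, taken each on its own? For the bond being made, C2-H8 is half changed at 57% of the stretch of the path in which the bonds change. For the bond being given up, C8-H8 is half changed at 52% of that stretch. On the question of stages, the calculation finds that along the path the bonds change in one stage.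

Finally, look at H8 again near the product end of the stretch, once more with both of its carbon distances in view. There the calculation finds that 91% into the stretch of the path in which the bonds change, the electronic energy at B3LYP-D3(BJ)/def2-SVP in the gas phase stands at -0.5 kcal/mol above the minimum at the reactant end of the path; C2-H8 is 1.14 Å long (bond order 0.85), C8-H8 is 1.74 Å long (0.07).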